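In `C[C:2]1=[CH:8][CH:3]=[CH:1]C1.N#C[C:4]#[CH:6]>>C[C@:2]12C[C@H:1]([CH:3]=[CH:8]1)[C:4](C#N)=[CH:6]2`, the bonds to be made are C2-C6 and C1-C4. The step drawn here, read from left to right, is a Diels-Alder reaction with an alkyne as the dienophile. The diene is a methylcyclopentadiene, a five-membered carbon ring whose methylene carbon links C1 and C2. A methyl group sits on C2, and C1 carries a hydrogen. The alkyne is cyanoacetylene: C4 bears the cyano group and C6 bears a hydrogen. In the product, C2-C6 joins the methyl-bearing carbon to the hydrogen-bearing end of the alkyne, and C1-C4 joins the hydrogen-bearing end of the diene to the cyano-bearing carbon. No atom pair linked on the left is apart on the right. C2-C8 drops to a single bond, C3-C1 drops to a single bond, and C8-C3 rises to a double bond. C6-C4, triple on the left, is a double bond on the right. The product is a norbornadiene: a six-membered ring of C2, C8, C3, C1, C4 and C6, bridged across C1 and C2 by the methylene carbon. C2 is now bonded to four carbons: the methyl carbon, the methylene carbon, C8 and C6. C1 and C2 are drawn as stereocentres in the product. The comparison is of electronic energies in the gas phase; reaction energies are differences between the separate, relaxed molecules of the two sides; the geometries come from B3LYP-D3(BJ)/def2-SVP and stay the same at both levels. This step's reaction energy is -37.5 kcal/mol at B3LYP-D3(BJ)/def2-SVP and -31.8 kcal/mol at B3LYP-D3(BJ)/def2-TZVP; the shift is +5.7 kcal/mol. Over 121 counted steps of this class, shifts run from +4.9 kcal/mol to +8.3 kcal/mol in eight cases of ten, with a median of +5.7 kcal/mol; among those counted, this step lies inside that span. For a further step of this class, add 5.7 kcal/mol to its reaction energy at B3LYP-D3(BJ)/def2-SVP to estimate the one at B3LYP-D3(BJ)/def2-TZVP; the margin is 2.6 kcal/mol, that span's farthest reach from its median; the margin tells how well the one level can stand in for the other in this class, not how accurate either is. Worked on this step, -37.5 kcal/mol plus 5.7 kcal/mol makes -31.8 kcal/mol: the value at B3LYP-D3(BJ)/def2-TZVP, to the tenth.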